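Question: the methyl group of `[H]/N=C(/C)[N@@H+](C)[O-]` moves from nitrogen to oxygen to give `[H]/N=C(/C)NOC`; describe the course of this step along its path, and give its barrier.

Start with what the drawn structures show. In the labelled reactant, `[H]/N=C(/C)[N@H+:7]([O-:4])[CH3:2]`, the nitrogen N7 carries a formal positive charge and has four neighbours: the methyl carbon C2, the oxygen O4, one hydrogen, and the carbon of the neighbouring imine group, which itself bears a methyl group and is doubly bonded to a nitrogen with one hydrogen. O4 carries the formal negative charge and is bonded to N7 alone. In the labelled product, `[H]/N=C(/C)[NH:7][O:4][CH3:2]`, both formal charges are gone. N7 keeps its hydrogen, its bond to the imine carbon and its bond to O4, and the methyl carbon C2 now sits on O4.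

Two bonds change. C2-N7 breaks. C2-O4 forms. The atoms C2, N7 and O4 are the only ones whose connections differ between the two drawings, and the nitrogen-oxygen link is drawn single on both sides.

Three questions are open. Where on the path does the transition state lie? How far has each of the two bonds come at given points of the path? How high is the barrier?

Two conventions are needed to follow the path. For the energies, energies are given in electronic energy at B3LYP-D3(BJ)/def2-SVP in the gas phase, unless something else is named, and a barrier is counted from the minimum at the reactant end of the path. For the bonds, bond orders are Wiberg bond orders in the IAO basis.

As to the overall form, the path has a single stage. Look now at the methyl carbon on the climb, where it has contact with both N7 and O4: at 27% of the stretch of the path in which the bonds change the electronic energy at B3LYP-D3(BJ)/def2-SVP in the gas phase is 55.5 kcal/mol above the minimum at the reactant end of the path, with C2-O4 at 1.91 Å (bond order 0.29), C2-N7 at 1.76 Å (0.61).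

The next thing to locate is the top of the profile. In the calculation, the transition state comes at 35% of the stretch of the path in which the bonds change, and judged by how far the bond changes have come, the transition state is central. For the methyl carbon and its old partner, C2-N7 is half changed at 37% of the stretch of the path in which the bonds change. For the methyl carbon and its new partner, C2-O4 is half changed at 45% of that stretch.

How high is the top? The path's own level yields a 56.4 kcal/mol barrier in electronic energy above the minimum at the reactant end of the path at B3LYP-D3(BJ)/def2-SVP in the gas phase. A single-point energy on the same geometries yields a 57.3 kcal/mol barrier in electronic energy above the minimum at the reactant end of the path at ωB97M-V/def2-TZVP//B3LYP-D3(BJ)/def2-SVP in the gas phase.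

What remains is the product end of the stretch. There the thing to look at is how C2 stands toward O4 and toward the nitrogen it has left: at 98% of the stretch of the path in which the bonds change the electronic energy at B3LYP-D3(BJ)/def2-SVP in the gas phase is 17.8 kcal/mol above the minimum at the reactant end of the path, with C2-O4 at 1.64 Å (bond order 0.89), C2-N7 at 2.01 Å (0.04).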